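What has to be made and broken in `C[Si](C)(C)C[C:4]([C-:5](C#N)[N+:3](C)=[CH2:1])=[O:7]>>C[Si](C)(C)C[C:4]1=[C:5](C#N)[N:3](C)[CH2:1][O:7]1`, and is C1-O7 the one new bond?

As drawn, from left to right, this step is a ring closure of an acyl azomethine ylide to a 4-oxazoline.

Yes, C1-O7 is the one new bond on the product side, and as drawn no bond is gone outright. Three drawn bonds change their multiplicity instead: N3-C1 drops to a single bond, C4-O7 drops to a single bond, and C5-C4 rises to a double bond. On the left stands the ylide, with a formal plus charge on N3 and a formal minus charge on C5. N3 carries a methyl group and is doubly bonded to C1, a methylene end with two hydrogens. C5 is bonded to N3, to C4 and to the cyano group. C4 is the carbonyl carbon, doubly bonded to O7, and it bears a methylene group that ends in a trimethylsilyl group. On the right stands a neutral molecule with no formal charges. It holds a ring of five atoms. In that ring, O7 has two carbon partners, C4 and C1, and C1 is a methylene carbon lying between O7 and N3. The cyano group sits on C5, and the silylated methylene group sits on C4, at the two ends of the new double bond.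

The two levels differ in how the energy is computed, not in the structures: the geometries are those of B3LYP-D3(BJ)/def2-SVP; the energies are electronic, in the gas phase; a reaction energy is the difference between the reactant and the product, each at its lowest located minimum.

This step's reaction energy reads -7.5 kcal/mol at M06-2X/def2-TZVP and -9.1 kcal/mol at ωB97M-V/def2-TZVP; the shift is -1.6 kcal/mol.

In this class, with 55 steps counted, the shift has a median of -1.2 kcal/mol, eight of ten from -1.5 kcal/mol to -0.7 kcal/mol; this step is among those counted and lies under that span.

For a further step in this class, its reaction energy at M06-2X/def2-TZVP less 1.2 kcal/mol stands for the one at ωB97M-V/def2-TZVP, with a margin of 0.5 kcal/mol (how far that span reaches from its median); it is the shift's spread that the margin measures: how near either level comes to the true value is another matter.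

This step by the rule: -7.5 kcal/mol less 1.2 kcal/mol comes to -8.7 kcal/mol, where ωB97M-V/def2-TZVP gives -9.1 kcal/mol, 0.4 kcal/mol away, inside the margin; the rule aside, 1.6 kcal/mol separates the value at M06-2X/def2-TZVP from the value at ωB97M-V/def2-TZVP; since the margin is the span's longer side, a step beyond the end nearer the median can still lie inside it.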